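`CC[CH:5](CC)[C:1]([NH:3][c:2]1c2ncc(-c3ccc(OC)c(OC)c3)cc2n[s:7]1)=[O:4]`

The carbonyl carbon C1 bears O4 and C5, a methine carbon carrying a pair of ethyl groups, while its neighbour N3 bears H3 and C2. C2 belongs to a five-membered aromatic ring that also holds S7 and a ring nitrogen. That ring is fused to a six-membered aromatic ring with one ring nitrogen, and this second ring carries a phenyl group with two methoxy substituents on neighbouring carbons. The whole molecule is `CC[CH:5](CC)[C:1]([NH:3][c:2]1c2ncc(-c3ccc(OC)c(OC)c3)cc2n[s:7]1)=[O:4]`. No bond forms or breaks: this is a rotation about the bond from carbon to nitrogen in an N-aryl amide. One end of the moving bond keeps O4 and C5, and the other keeps H3 and C2, with the entire fused ring system and its phenyl group travelling on C2. The origin of structures and energies is OrbMol v2, which is a neural network potential. The drawing fixes the connections and leaves the motion open. Which of H3 and C2 faces O4 at each stage? Where do these groups point at the top of the path? Does the bond from C1 to N3 stretch there, and does the bond from C1 to C5 take part? Does N3 keep its geometry throughout? What does the passage cost, and where does the end lie relative to the start? C2 and H3 trade places: C2 is on the side of O4 before the turn, H3 after the turn. The dihedral angle O4-C1-N3-H3 moves from about 180° through 59° at the transition state to about 5°. The dihedral angle O4-C1-N3-C2 moves from about 0° through -71° at the saddle point to about 180°. At the transition state both groups on N3 lean toward O4, one on each face of the carbonyl plane. C1-N3 is 1.37 Å before the turn, 1.46 Å in the transition structure and 1.39 Å after the turn. C1-C5 is 1.51 Å at all three points. The angle sum at N3 goes from 360° before the turn to about 340° in the transition structure and to 360° after the turn. Before the turn the departure from flat about N3-C2 is about 0°, at the transition state about 35°, after the turn about 20°. The potential stands in for ωB97M-V with def2-TZVPD. The three points then receive their energies. The scale is gas-phase electronic energy, from the first minimum. The passage from the start crosses a barrier of 19.3 kcal/mol. The path was followed from one starting conformer. The end lies 10.8 kcal/mol above the start. From the end, the same saddle point presents a barrier of 8.5 kcal/mol for the way back. Just one of the two ways over the top was followed.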